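Start from the drawing, `C=[N:7][CH2:8][C@H:1](N)[O:3]C>>C=[N:7][C@H:1](N)[CH2:8][O:3]C`: the bonds to be made are C1-N7 and C8-O3, and the bonds to be broken are C1-O3 and C8-N7. The bonds that change in this step: a carbon-nitrogen bond forms, a carbon-oxygen bond forms, a carbon-nitrogen bond breaks and a carbon-oxygen bond breaks; the members of its class, steps that start from one molecule, drawn from two public data sets and recomputed here, share this pattern. For the class it counts which bonds change and which of them share an atom, nothing else in the molecule; no member has more than 10 non-hydrogen atoms.

The reactant is an uncharged open chain with no ring in it. One end is a methylene group doubly bonded to N7, the imine nitrogen. N7 has a single bond to C8, and C8 is a methylene carbon with two hydrogens, bonded on its other side to C1. C1 is a stereocentre: it carries one hydrogen, an amino group and O3. O3 is the oxygen of a methoxy group, and its methyl group ends the chain. The product is new in two bonds: C1 now bears the imine nitrogen N7 beside its hydrogen, its amino group and C8, and C8 bears the methoxy oxygen O3 beside its two hydrogens. At the saddle point the reacting atoms C1, N7, C8 and O3 form a ring of four atoms.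

Barriers from the minimum at the reactant end of the path, in electronic energy, in the gas phase, on geometries optimised at B3LYP-D3(BJ)/def2-SVP. +7.6 kcal/mol: by so much this step's barrier moves from B3LYP-D3(BJ)/def2-SVP, 82.5 kcal/mol, to ωB97M-V/def2-TZVP, 90.1 kcal/mol. That move has a median of +1.4 kcal/mol in its class (107 steps computed alike) and runs from -1.9 kcal/mol to +6.9 kcal/mol in eight of ten: this step lies over the upper end of that span. Here the allowance outweighs the class's median move, +1.4 kcal/mol; for a next step computed alike expect the barrier at ωB97M-V/def2-TZVP within 5.5 kcal/mol of its barrier at B3LYP-D3(BJ)/def2-SVP plus the class's median: it held in eight of ten or more of these steps. If nothing is added, this step's barrier at B3LYP-D3(BJ)/def2-SVP is 7.6 kcal/mol off the one at ωB97M-V/def2-TZVP; the sum with the median, 83.9 kcal/mol, is 6.2 kcal/mol off, outside the allowance. This step is itself among the 107 steps counted.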